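Bonds to make and break in `C[C:6]#[N+:8][N-:4][C:5](c1ccc(Br)cc1)=[CH2:1]>>C[C:6]1=[N:8][N:4]=[C:5](c2ccc(Br)cc2)[CH2:1]1`: C6-C1 forms and joins the two ends of the chain, C6-N8 drops to a double bond, C5-C1 drops to a single bond, and N4-C5 rises to a double bond. No link between two atoms is drawn as lost outright. The reactant is an open chain that runs from C6 through N8, N4 and C5 to C1. It is neutral overall, with a formal plus on N8 and a formal minus on the neighbouring N4. C6 starts out triple-bonded to N8 and carries a methyl group. N4 bears no hydrogen and links N8 to C5. C5 carries a para-bromophenyl group and starts out double-bonded to C1, a methylene end with two hydrogens. The product is a neutral ring of five atoms, two of them nitrogen, and the two nitrogens are adjacent. In it the formal charges are gone, and C1 is a ring methylene bonded to C5 and C6.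

The numbers of 36 reactions of our own computing, each, as drawn, a 1,5-electrocyclisation of an N-vinyl nitrile imine, stand together on a card (a summary in numbers, counted over reactions of one class) of this reaction's class; these reactions all start from an N-vinyl nitrile imine with methyl on the nitrile carbon and a group on the vinyl carbon that bears nitrogen. Measured from the minimum at the reactant end of the path, every barrier here is an electronic energy at ωB97M-V/def2-TZVP//B3LYP-D3(BJ)/def2-SVP in the gas phase. The card's median barrier is 14.4 kcal/mol, and eight of ten of its barriers lie between 12.4 kcal/mol and 15.4 kcal/mol. The card checks itself: one member is left out and estimated by the median of the rest, and so each in turn; the mean miss is 0.9 kcal/mol, and 86% of the members are met within two kcal/mol. Left out in its turn, this reaction is given 14.4 kcal/mol. This reaction's barrier from the calculation itself is 14.1 kcal/mol. The range of eight in ten of the card's barriers has this one inside it. The estimate came out 0.3 kcal/mol too high, a miss smaller than the card's mean error of 0.9 kcal/mol. At the saddle point, the card has C6-C1 between 2.40 Å and 2.48 Å in eight of ten reactions and estimates 2.42 Å; calculated: 2.41 Å.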